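Start at the reactant end of the path, before any bond has started to change, with the step as drawn: `CC(=O)N(C)[C:7](=[CH2:4])[N-:8][N+:3]#[C:6]C>>CC(=O)N(C)[C:7]1=[N:8][N:3]=[C:6](C)[CH2:4]1`. The step drawn here, read from left to right, is a 1,5-electrocyclisation of an N-vinyl nitrile imine.

Note to self: read the open chain atom by atom. The reactant, `[CH2:4]=[C:7]([N-:8][N+:3]#[C:6]C)N(C)C(C)=O`, is one neutral molecule that carries two formal charges, minus on N8 and plus on N3. At one end of the chain is C4, a methylene end with two hydrogens, joined to C7 by a double bond. C7 is bonded to N8, N8 to N3, and N3 to C6, that last link drawn as a triple bond. C6 carries a methyl group. C7 carries a nitrogen substituent, and that nitrogen has a methyl group and an acetyl group on it. N8 and N3 carry no substituents at all. So the chain runs C4, C7, N8, N3, C6, with a bare methylene carbon at one end and a methyl-bearing carbon at the other.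

Now the other side. The product, `CC(=O)N(C)[C:7]1=[N:8][N:3]=[C:6](C)[CH2:4]1`, has no formal charges as drawn and contains a five-membered ring made of C7, N8, N3, C6 and C4.

Bookkeeping, bond by bond. C6-C4 forms, and this new bond joins the two ends of the chain. It is the one bond that forms, and none breaks, so the same atoms stand on both sides and one molecule gives one molecule. C7-C4 drops to a single bond. N8-C7 rises to a double bond. C6-N3, a triple bond in the reactant, is a double bond in the product. N8-N3 is drawn as a single bond on both sides.

The groups stay where they were. C4 keeps its two hydrogens and is now the ring carbon between C7 and C6. The methyl group stays on C6. The nitrogen with its methyl and acetyl groups stays on C7, outside the ring. No bond of the acetyl group is among those that change.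

Energies are electronic, at B3LYP-D3(BJ)/def2-SVP in the gas phase, counted from the minimum at the reactant end of the path; how far a bond has come means the share made of its change in Wiberg bond order between the path's two ends. 13.2 kcal/mol is the barrier, -48.6 kcal/mol the reaction energy. The saddle point in numbers: C6-C4 2.48 Å (bond order 0.29). The 104 steps of its class, computed alike, have a median of 26% for how far the forming bond has come at the saddle point, and eight of ten lie between 25% and 28%; here it is 23%: this step lies under the lower end of that span. Cut in two at their median reaction energy, -39.9 kcal/mol, these steps stand so: the more downhill half has its saddle points at a median of 26%, the other half at 27%: within a point of each other: in this class the two halves do not part; this step is of the more downhill half. Its class beside two others computed alike, in the order of their median reaction energies; each gives that median and the median of how far the bonds have come at the saddle points: this step's class, 104 steps: -39.9 kcal/mol, 26%; a concerted [3,3] rearrangement of an O-allylic thiono compound to the S-allylic thiolo compound, 38 steps: -10.3 kcal/mol, 43%; a retro-Diels-Alder loss of carbon dioxide from the bicyclic adduct of a 2-pyrone and an alkene, 59 steps: -8.5 kcal/mol, 54%. Within 2 points of the median of this step's class: there lie eight of ten or more of its steps, and so much a next step of the class has to allow for. On the same geometries the more reliable ωB97M-V/def2-TZVP gives this step a reaction energy of -58.4 kcal/mol. At ωB97M-V/def2-TZVP the median reaction energy for this step's class would be about -51 kcal/mol in place of -39.9 kcal/mol.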